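At the triple bond of the alkyne `COC(=O)CC[C:5]#[CH:4]`, C4 carries a hydrogen and C5 carries a chain of two methylene groups that ends in a methyl ester group. The other molecule on the left, `[N-:3]=[N+:7]=[O:9]`, is an open chain of three atoms, with a formal negative charge on the end atom N3, a formal positive charge on the central atom N7, and the uncharged oxygen O9 at the far end. The right-hand side is one molecule, `COC(=O)CC[c:5]1[n:3][n:7][o:9][cH:4]1`, a neutral ring of five atoms.

As drawn, from left to right, this step is a 1,3-dipolar cycloaddition of nitrous oxide to an alkyne.

Two bonds form. O9-C4 joins the oxygen end of the oxide to the alkyne carbon that bears the hydrogen, and N3-C5 joins the nitrogen end to the alkyne carbon that bears the ester chain. The chain on C5 therefore stands next to N3 in the ring, and the hydrogen on C4 stands next to O9. No bond is gone from the drawing. C4-C5, a triple bond on the left, is drawn as a ring bond on the right, and O9-N7, drawn double on the left, is also a ring bond there. The formal charges of N3 and N7 appear on the left-hand side alone.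

For both reaction energies the reactant side's energy is taken off the product side's: a difference between the separate, relaxed molecules of the two sides; geometries, harmonic frequencies and energies are all computed at B3LYP-D3(BJ)/def2-SVP in the gas phase; throughout this class two molecules become one; 298.15 K, every species an ideal gas at 1 atm. A correction of +15.5 kcal/mol leads from this step's reaction energy of -46.6 kcal/mol in electronic energy to -31.1 kcal/mol in free energy. Two molecules end as one, so free motion has turned into vibration: the entropy term alone comes to +13.0 kcal/mol; beside the entropy term stands +2.5 kcal/mol of zero-point energy and thermal enthalpy. Over 22,021 computed steps of every class in which two molecules become one (up to 28 non-hydrogen atoms), +18.1 kcal/mol is the median correction, and from +16.1 kcal/mol to +19.7 kcal/mol lie four in five; a step of an unknown class can go by this: add 18.1 kcal/mol to its electronic reaction energy, give or take 2.0 kcal/mol. That count is mostly of cycloadditions, though, and a whole class of any kind can lie outside its margin, often at about 15 kcal/mol. Set apart as this class, 56 counted steps show a median correction of +15.6 kcal/mol, with +14.5 kcal/mol to +16.6 kcal/mol for four in five; this step lies inside that range. The class's rule gives a further step's reaction energy in free energy as its electronic reaction energy plus 15.6 kcal/mol, give or take 1.1 kcal/mol (how far that range reaches from its median); both margins are on the correction between the two kinds of energy, neither on the level's own error. For this step the count of molecules alone leads to -28.5 kcal/mol, the calculation to -31.1 kcal/mol: a gap of 2.6 kcal/mol, outside the count's margin of 2.0 kcal/mol. Worked with the class's median, -46.6 kcal/mol plus 15.6 kcal/mol comes to -31.0 kcal/mol, 0.1 kcal/mol from the computed -31.1 kcal/mol, inside the class's margin of 1.1 kcal/mol; here the class's rule comes nearer.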